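Note to self, the methyl radical meeting the substrate: `O(C[C@H](OC(=O)NCc1ccccc1)CC)[c:8]1ccc[c:2]([cH:3]1)Br.[CH3:7]>>C([C@@H](CC)OC(=O)NCc1ccccc1)O[C:8]1[C@H:3]([CH3:7])[C:2](Br)=CC=C1`.

The forecaster reasoned that C3 would change from planar toward tetrahedral and that the ring would give up its aromatic stabilization. As drawn, the step is an addition of a small carbon radical to a carbon of a six-membered aromatic ring. Reading the drawing: C3 carries a hydrogen and sits between C8, which bears the ether oxygen, and C2, which bears the bromine. C7 is the methyl carbon, C3-C7 is the one bond that forms, and in the drawn product C8-C3 and C2-C3 are single bonds.

The forecaster reasoned that the step should be exothermic overall, with a strong sigma bond replacing a pi bond. It concluded that the transition state should come early. Attack at C3 was expected to put the unpaired electron mainly on C8, on C2 and on the carbon para to C3. The ether oxygen and the bromine should then both stabilize the developing radical, with the oxygen likely giving more. That should lower the electronic barrier slightly against plain benzene. The forecaster judged that the two flanking substituents should add some repulsive cost, the bromine above all. It argued that the small size of the methyl radical should limit that cost. The forecaster reasoned that joining two species into one should add a further free energy cost from lost translational and rotational entropy. For the forming bond, the forecaster expected a long separation at an early transition state, much longer than a normal single bond. It reasoned that the stabilization and the repulsive cost should roughly cancel in that length.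

Now the calculation. For the energies, barriers start from the separated molecules, in gas-phase free energy (Grimme's treatment of low modes, at 298 K and 1 atm). Behind both energies and geometries stands a neural network potential named OrbMol v2.

Overall the step has a reaction energy of -7.0 kcal/mol between the separate, relaxed molecules of both sides. The addition at C3 has a barrier that comes to 17.1 kcal/mol. The blind guess of 19.0 kcal/mol for the barrier ended up 1.9 kcal/mol too high. The path started from one starting conformer.

Now the ring around C3. The substrate shows C8-C3 measuring 1.39 Å in the path's first minimum and C2-C3 measuring 1.38 Å at the reactant end of the path. The next picture has C8-C3 of length 1.42 Å at the transition state and C2-C3 measuring 1.40 Å at the saddle point. The product picture has C8-C3 of length 1.50 Å at the path's end and C2-C3 measuring 1.50 Å in the path's last minimum, along with a C3-C7 length of 1.54 Å at the product end of the path. The new bond comes with a C3-C7 length of 2.20 Å at the transition state. The guess of 2.30 Å for C3-C7 proved 0.10 Å too long. The potential imitates ωB97M-V in def2-TZVPD. A fit to DFT on similar steps raised the energy of the separated reactants by four tenths of a kcal/mol.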